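`CO[B:9](OC)[CH2:5]/[CH:3]=[CH:6]/C.FC[CH:1]=[O:4]`

Which bonds are made and lost in this step, between which labelled atoms, and what stands at the reacting atoms? Two methoxy groups sit on boron B9 of `CO[B:9](OC)[CH2:5]/[CH:3]=[CH:6]/C`, and a fluoromethyl group sits on the carbonyl carbon C1 of `FC[CH:1]=[O:4]`; the product side holds the single molecule `CO[B:9](OC)[O:4][C@@H:1](CF)[C@H:6](C)[CH:3]=[CH2:5]`. As drawn, from left to right, this step is an allylboration of an aldehyde.

In the boron compound, B9 is bonded to the methylene carbon C5, and C5 is bonded to C3. C3 is joined by a double bond, drawn trans, to C6, which carries a methyl group. In the aldehyde, C1 carries one hydrogen and is double-bonded to O4. The two new bonds on the product side are C6-C1 and B9-O4, and the bond that is gone is C5-B9. Boron passes from C5 to O4 and carries three oxygens in the product: O4 and those of the two methoxy groups. C6-C3 drops to a single bond, C3-C5 rises to a double bond, and O4-C1 drops to a single bond. C3 and C5 make up a vinyl group on C6 in the product. C1 and C6 are both drawn there as stereocentres.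

The geometries come from B3LYP-D3(BJ)/def2-SVP and stay the same at both levels; each reaction energy is taken between the separate, relaxed molecules of the two sides; electronic energies in the gas phase are used throughout. From M06-2X/def2-TZVP to ωB97M-V/def2-TZVP this step's reaction energy goes from -48.4 kcal/mol to -45.8 kcal/mol: the reaction energy shifts by +2.6 kcal/mol. Among the 98 steps counted for this class, the shift has a median of +2.6 kcal/mol, eight of ten from +2.1 kcal/mol to +3.1 kcal/mol; this step is among those counted and lies inside that span. With a further step of this class in hand, the class's rule gives that step's reaction energy at ωB97M-V/def2-TZVP as the one at M06-2X/def2-TZVP plus 2.6 kcal/mol, with a margin of 0.5 kcal/mol, that span's farthest reach from its median; it is the shift's spread that the margin measures: how near either level comes to the true value is another matter. On this step -48.4 kcal/mol plus 2.6 kcal/mol gives -45.8 kcal/mol, which is the value computed at ωB97M-V/def2-TZVP to the tenth.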